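Let us look at what we have on the board. The diazo partner is `CC(=O)[CH:3]=[N+:5]=[N-:1]`: an acetyl group sits directly on C3, N5 is the central nitrogen, and N1 is the terminal one. Beside it we draw the alkyne of the 3-furyl member, `c1cc(C[C:2]#[CH:4])co1`. C4 is the terminal alkyne carbon and bears a hydrogen, while C2 is the inner alkyne carbon and carries a methylene group.

The whole step, as drawn for this member, is `CC(=O)[CH:3]=[N+:5]=[N-:1].c1cc(C[C:2]#[CH:4])co1>>CC(=O)[C@H:3]1[N:5]=[N:1][CH:4]=[C:2]1Cc1ccoc1`. C3-C2 forms and N1-C4 forms, C2-C4 drops from a triple to a double bond, and C3-N5 drops to a single bond. The drawn product ring holds five atoms: C3, N5, N1, C4 and C2. At the transition state the reacting atoms form a ring of five atoms.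

The diazo partner stays the same in all four members. What changes is the group on the methylene next to C2, and we can write those alkynes out too: `[CH:4]#[C:2]Cc1cccnc1` for the 3-pyridyl member, `[CH:4]#[C:2]Cc1ncco1` for the oxazol-2-yl member and `[CH:4]#[C:2]CC(=O)OCC` for the ethoxycarbonyl member. In each of them the varied group stands one carbon away from C2 and touches no reacting atom. Three of the groups are rings joined through a ring carbon. The 3-furyl and oxazol-2-yl rings have five atoms, the 3-pyridyl ring has six, and the oxazol-2-yl ring is joined through the carbon between its nitrogen and its oxygen. The ethoxycarbonyl group is joined through its carbonyl carbon.

What would one expect from these drawings alone? The forecaster reasoned that the acetyl group would leave the dipole a weak nucleophile. It reasoned that a slightly electron-poor alkyne would help most. The forecaster judged that the ethoxycarbonyl group would withdraw most strongly and would have the lowest barrier. The forecaster thought that the oxazol-2-yl ring would withdraw nearly as well and would come next. The forecaster expected that the 3-pyridyl ring would withdraw more mildly and would stand third. The forecaster reasoned that the electron-rich 3-furyl ring would give the worst match and the highest barrier.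

Now we turn to the calculation. Unless the sentence names something else, read every energy as electronic energy at ωB97M-V/def2-TZVP on geometries from B3LYP-D3(BJ)/def2-SVP in the gas phase and every barrier as measured from the separated molecules.

On to the barriers. The blind forecast that the barriers would rise in the order the ethoxycarbonyl member, the oxazol-2-yl member, the 3-pyridyl member and the 3-furyl member stays open: the calculation does not settle it: in rising order of the barrier in electronic energy above the separated molecules at ωB97M-V/def2-TZVP//B3LYP-D3(BJ)/def2-SVP in the gas phase: the ethoxycarbonyl member, 16.0 kcal/mol, and the 3-furyl member, 16.5 kcal/mol, and the 3-pyridyl member, 16.7 kcal/mol, and the oxazol-2-yl member, 16.9 kcal/mol, about the same. Beside these values we write a range of 0.9 kcal/mol between the lowest and the highest value of the barrier in electronic energy above the separated molecules at ωB97M-V/def2-TZVP//B3LYP-D3(BJ)/def2-SVP in the gas phase in the series.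

Which other quantity changes from member to member along with the barrier? We take the reaction energy next. In rising order of the reaction energy in electronic energy between the separate, relaxed molecules of the two sides at ωB97M-V/def2-TZVP//B3LYP-D3(BJ)/def2-SVP in the gas phase: the ethoxycarbonyl member, -53.2 kcal/mol, and the oxazol-2-yl member, -52.6 kcal/mol, about the same; the 3-furyl member, -51.4 kcal/mol, and the 3-pyridyl member, -51.4 kcal/mol, about the same.

Then we go to the saddle points themselves, and we fix our terms for that. Bond orders are Wiberg bond orders in the IAO basis and charges are IAO charges, at B3LYP-D3(BJ)/def2-SVP. For the two forming bonds, the optimised structures have 2.25 Å for C3-C2 and 2.20 Å for N1-C4 at the transition state of the ethoxycarbonyl member, and 2.24 Å for C3-C2 and 2.21 Å for N1-C4 at the transition state of the oxazol-2-yl member. Next to those we set 2.26 Å for C3-C2 and 2.19 Å for N1-C4 at the transition state of the 3-furyl member, and 2.27 Å for C3-C2 and 2.19 Å for N1-C4 at the transition state of the 3-pyridyl member.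

How evenly do the two new bonds come in? C3-C2 and N1-C4 are about equally far along at the transition state of the ethoxycarbonyl member, and at the transition state of the 3-pyridyl member, C3-C2 and N1-C4 are about equally far along.

Where on the path do these saddle points stand? The transition state is early in all four members.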